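A: The ring holding an oxygen bonded to a nitrogen comes through this step untouched, and in the same way the amide chain with its cyano group and methoxy oxime stays intact at the far ring carbon: `[RhH:4]<-1(<-[P](C(C)(C)C)(C(C)(C)C)C(C)(C)C)(<-[CH:1]([C@@H]2ON=C(NC(/C(=N/OC)C#N)=O)C2)=[CH2:2]1)(<-[C-]#[O+])<-[C-:3]#[O+]>>[Rh:4](<-[P](C(C)(C)C)(C(C)(C)C)C(C)(C)C)(<-[C-]#[O+])([C@H:1]([CH3:2])[C@H]1CC(=NO1)NC(=O)/C(C#N)=N/OC)<-[C-:3]#[O+]`.

B: The step is a hydride shift from rhodium to the end carbon of a bound alkene.

A: What does the metal carry?

B: The ligands on Rh4 at the start include tri-tert-butylphosphine and two carbon monoxide ligands. Alongside them sit the hydride H4 and the alkene C1 and C2, whose inner carbon C1 bears the ring at the carbon next to the ring oxygen.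

A: Which bonds change?

B: By the drawing, C2-H4 forms, and Rh4-H4 and Rh4-C2 break. Afterwards C2 is a methyl group, and C1 carries rhodium, hydrogen, that methyl group and the ring, with its handedness set in the drawing. The metal keeps its other ligands and ends with an open site.

A: Where do the figures come from?

B: A neural network potential named OrbMol v2 produced both energies and geometries.

A: The drawing leaves the path open. How does the alkene stand at the start?

B: The alkene starts turned across the bond from Rh4 to H4 and must line up on the way.

A: How many ligand arrangements entered the calculation?

B: One arrangement of the ligands was computed.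

A: And the shape along the way?

B: In the reactant form Rh4-H4 is 1.54 Å, at the transition state 1.61 Å, and C2-H4 is 1.59 Å at the saddle point and 1.09 Å in the product form.

A: Rh4-C2 is 2.23 Å at the saddle, and Rh4-C1 is 2.11 Å at the transition state.

B: In the reactant form C1-C2 is 1.39 Å, at the saddle point 1.44 Å, in the product form 1.53 Å.

A: The angle Rh4-H4-C2 measures 88° in the transition state, and the angle C1-Rh4-H4 is 74° at the saddle point.

B: Rh4-C3 is 1.94 Å in the reactant form and 1.96 Å at the transition state.

A: What stands behind the energies?

B: OrbMol v2 aims to copy ωB97M-V/def2-TZVPD; a small network taught at this level on like steps corrected its electronic energies.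

A: And the climb from the start?

B: The scale is gas-phase electronic energy, from the starting minimum. The path crosses a saddle point 17.1 kcal/mol above the start. The path was followed from a single starting conformer.

A: Where does it end?

B: The second minimum sits 3.5 kcal/mol below the first, and that minimum faces an activation barrier of 20.6 kcal/mol for the way back.

A: And the moving hydrogen?

B: The electronic energies hold no zero-point energy, and a hydrogen moves in this step.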